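`CC(C)(C)[C:6]1=[CH:2][CH2:8][CH:1]=[CH:11][CH2:9]1`

Which bonds change when this tert-butyl diene gives tert-butylbenzene, and how high is the barrier of that step?

Let us start with what the drawing offers. A tert-butyl group sits on C6, an alkene carbon of a six-membered carbon ring. C6 has two ring neighbours: C9, a methylene carbon, and C2, which carries one hydrogen. C2 in turn is bonded to C8, the other methylene carbon. Here is the reaction as drawn, with its labels:

`CC(C)(C)[C:6]1=[CH:2][CH2:8][CH:1]=[CH:11][CH2:9]1>>CC(C)(C)[c:6]1[cH:2][cH:8][cH:1][cH:11][cH:9]1.[H][H]`

As drawn, from left to right, this step is a loss of dihydrogen from a cyclohexa-1,4-diene to an arene.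

Go round the reactant `CC(C)(C)[C:6]1=[CH:2][CH2:8][CH:1]=[CH:11][CH2:9]1` from the substituted carbon: C6, C2, C8, C1, C11, C9, and back to C6. C2-C6 and C11-C1 are the two double bonds as drawn. Two ring atoms separate C8 from C9 on either way round the ring. Each of these two carbons carries two hydrogens, and we name one on each after its carbon: H8 on C8, H9 on C9. The H8-C8 bond breaks, the C9-H9 bond breaks, and a new H8-H9 bond forms in the same step. No carbon-carbon bond breaks, and the ring stays closed.

The ring bonds at the two methylene carbons are drawn single: C8-C2, C8-C1, C6-C9 and C9-C11 each gain double-bond character. C2-C6 and C11-C1 give up part of theirs. What is new in the product `CC(C)(C)[c:6]1[cH:2][cH:8][cH:1][cH:11][cH:9]1` is the benzene ring, in which C8 and C9 each bear one hydrogen and C6 still bears the tert-butyl group. Beside it stands dihydrogen, `[H][H]`.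

Both barriers count from the reactant at its lowest located minimum, at B3LYP-D3(BJ)/def2-SVP in the gas phase, with geometries and harmonic frequencies of that level; in this class one molecule passes through the saddle point. Vibrations keep half a quantum each even at absolute zero: the zero-point energy; its change on the way to the saddle point goes into the barrier. This reaction's barrier: 45.0 kcal/mol in electronic energy, 40.4 kcal/mol with zero-point energy; the correction is -4.6 kcal/mol. 74 reactions counted for the class: a median correction of -4.6 kcal/mol, four in five between -5.0 kcal/mol and -4.4 kcal/mol. A margin of 0.4 kcal/mol around the electronic barrier less 4.6 kcal/mol took in at least four in five of these reactions: keep it for a further reaction. Here: 45.0 kcal/mol less 4.6 kcal/mol leaves 40.4 kcal/mol, against 40.4 kcal/mol computed: 0.0 kcal/mol apart, inside the margin.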